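`C#[C:8]/[C:9](N)=[CH:3]\[C:2](C)=O`

Student: If I put a methyl group on C3 in place of the hydrogen, what happens to this fragmentation?

What does one group on a reacting carbon do to the height of the barrier and to the picture at the saddle point? Begin with the structures. The hydrogen member is `C#[C:8]/[C:9](N)=[CH:3]\[C:2](C)=O` and the methyl member is `C#[C:8]/[C:9](N)=[C:3](/C)[C:2](C)=O`. The reaction of the hydrogen member reads `C#[C:8]/[C:9](N)=[CH:3]\[C:2](C)=O>>C#[C:8][C:2](C)=O.N[C:9]#[CH:3]`. In both members C2-C8 forms, C2-C3 breaks and C9-C8 breaks, and the reacting atoms C2, C3, C9 and C8 make a ring of four atoms at the transition state. The alkynyl carbon C8 is bonded to C9 in the reactant and to the acyl carbon C2 in the product, and what remains of C3 and C9 is an aminoalkyne, `C#CN` or `CC#CN`.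

The varied group sits directly on C3, an atom that gives up its bond to C2. Three things are open. How high is each barrier? How far has each bond come at each saddle point? What charge sits on C3 and on its neighbour C9?

A word on conventions: unless something else is named, an energy here is an electronic energy at B3LYP-D3/TZVP in the gas phase, and a barrier is counted from the reactant as the data set optimised it on its own. The energies are the RGD1 data set's own, at B3LYP-D3/TZVP; the set assigned each saddle point to its reaction with a trained classifier and reports no path followed from any of them at a DFT level; bond orders and charges are ours, at B3LYP-D3(BJ)/def2-SVP on the data set's geometries. On the barriers, the calculation finds that from the hydrogen member to the methyl member the barrier in electronic energy at B3LYP-D3/TZVP in the gas phase (above the reactant as the data set optimised it on its own) goes down by 5.0 kcal/mol, from 93.5 kcal/mol to 88.5 kcal/mol.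

Now the two saddle points, and for these the charges are IAO charges and the bond orders are of Wiberg's kind, in the IAO basis, at B3LYP-D3(BJ)/def2-SVP on the data set's geometries. The bond to ask about at once is C2-C3, the one that ends on the substituted carbon. Set against the new bond, at the transition state of the hydrogen member, C2-C8 is further along than C2-C3, and at the transition state of the methyl member, C2-C8 is further along than C2-C3. Set against the other breaking bond, at the transition state of the hydrogen member, C9-C8 is further along than C2-C3, and at the transition state of the methyl member, C9-C8 is further along than C2-C3. On where the saddle point stands between the two sides, the transition state is central in both members.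

Next come the charges on the reacting atoms. For the carbon that bears the varied group, the charge on C3 at the transition state of the methyl member, 0.01 e, is more positive than that at the transition state of the hydrogen member, -0.16 e. For the amino-bearing carbon beside it, the charge on C9 at the transition state of the methyl member, 0.16 e, is more negative than that at the transition state of the hydrogen member, 0.19 e. For the remaining quantities, the two members are about the same in the mean share of their change in bond order that the three forming and breaking bonds have made, the charge on C2, the charge on C8 and the synchronicity, all at the transition state.

What is left is the product side, where the varied group is found on the aminoalkyne: the reaction energy in electronic energy at B3LYP-D3/TZVP in the gas phase (between the molecules of the two sides, each as the data set optimised it on its own) for the methyl member, 47.4 kcal/mol, is lower than that for the hydrogen member, 49.9 kcal/mol.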